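Two bonds have to be made and none has to be broken outright, and the labels on the reaction name the atoms involved: `CC(=O)[C:3]#[N+:5][O-:6].CC(C)[C:9]#[CH:1]>>CC(=O)[c:3]1[n:5][o:6][c:9](C(C)C)[cH:1]1`. The left-hand molecule is a nitrile oxide, a chain of three atoms running C3, N5, O6, with a formal plus charge on N5 and a formal minus charge on O6. C3 is triple-bonded to N5 and carries an acetyl group, whose carbonyl carbon is attached directly to C3 and has a methyl group on its far side. The right-hand molecule is a terminal alkyne. C1 carries a hydrogen, and C9 carries an isopropyl group, attached through its central carbon. C3-C1 forms between the carbon end of the nitrile oxide and the hydrogen-bearing end of the alkyne, and O6-C9 forms between the oxygen end and the alkyne carbon with the isopropyl group. These two new links close a ring of five atoms, and both formal charges are gone. In that ring, C3-N5 drops to a double bond, C1-C9 drops to a double bond, and O6 now has two ring neighbours, N5 and C9.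

Of this reaction's class 42 reactions are computed by us and summarised on a card (the numbers of one class's reactions, counted together); each is, as drawn, a 1,3-dipolar cycloaddition of a nitrile oxide to an alkyne; all of them pair a nitrile oxide with a terminal alkyne; for each the path counted is the one that bonds the substituted carbon of the alkyne to the oxygen end of the dipole. The level is ωB97M-V/def2-TZVP//B3LYP-D3(BJ)/def2-SVP in the gas phase, the energies are electronic, and a barrier counts from the separated molecules. On the card the middle eight tenths of the barriers run from 8.6 kcal/mol to 14.7 kcal/mol, around a median of 11.2 kcal/mol. As an estimate for a member left out, the median of the others has a mean absolute error of 2.3 kcal/mol; for 50% of the members it lies within two kcal/mol. Made without this reaction, the estimate is 11.3 kcal/mol. This reaction's calculated barrier is 9.5 kcal/mol. This reaction's barrier falls inside the span of eight of ten of the card's barriers. The estimate stands 1.8 kcal/mol too high, which is smaller than the 2.3 kcal/mol that the card errs by on the mean. At the saddle point, for C3-C1 the card's middle eight tenths run from 2.10 Å to 2.21 Å, the card's estimate is 2.16 Å, the calculated length 2.14 Å; for O6-C9 the card's middle eight tenths run from 2.39 Å to 3.02 Å, the card's estimate is 2.68 Å, the calculated length 2.78 Å.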